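A: Start from `C/[N:7]=[C:5](O)/[C:8](C)=[N:9]\O` as drawn. C5 and C8 are joined by a single bond, and each carries a double bond to a nitrogen. N7, bonded to C5, bears a methyl group. N9, bonded to C8, bears a hydroxyl group. C5 itself holds a hydroxyl group, and C8 a methyl group.

B: And the product?

A: It is `C[N:7]1[C@@:5]2(O)[N:9](O)[C@@:8]12C`. C5-N9 forms and C8-N7 forms, each nitrogen reaching across to the carbon of the other unit. C5-N7 drops to a single bond. C8-N9 drops to a single bond. The link between C5 and C8 stays, so the product holds two three-membered rings that share this link.

B: All substituents stay where they were?

A: Yes, as drawn. Both methyl groups and both hydroxyl groups remain on the same atoms.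

B: Which atoms take part at the saddle point?

A: C5, N7, C8 and N9. At the saddle point the reacting atoms form a ring of four atoms.

B: Where do the structures come from?

A: The saddle point and the minima on both sides of it were optimised at B3LYP-D3(BJ)/def2-SVP. The other levels are single points on those structures.

B: Then two things are open. How high is the barrier of this step at the geometry's own level? And what do the other levels give for it?

A: The convention comes before any energy: the level is B3LYP-D3(BJ)/def2-SVP in the gas phase and the energies are given in electronic energy, unless something else is named; a barrier is counted from the minimum at the reactant end of the path.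

B: Now the barriers.

A: For this ring closure, keeping the structures of the saddle point and of the minima on both sides as B3LYP-D3(BJ)/def2-SVP gave them, the barrier in electronic energy above the minimum at the reactant end of the path in the gas phase is 99.7 kcal/mol at B3LYP-D3(BJ)/def2-SVP, 98.2 kcal/mol at M06-2X/def2-TZVP and 98.1 kcal/mol at ωB97M-V/def2-TZVP.

B: How does the energy of the product end compare with the reactant end?

A: At the geometry's own level the step has an 84.0 kcal/mol reaction energy in electronic energy between the minima at the two ends of the path at B3LYP-D3(BJ)/def2-SVP in the gas phase. The next level yields a 72.4 kcal/mol reaction energy in electronic energy between the minima at the two ends of the path at M06-2X/def2-TZVP//B3LYP-D3(BJ)/def2-SVP in the gas phase. The remaining one yields a 75.3 kcal/mol reaction energy in electronic energy between the minima at the two ends of the path at ωB97M-V/def2-TZVP//B3LYP-D3(BJ)/def2-SVP in the gas phase.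

B: Back to the barrier, then. What is each shift against the geometry's own level, in the same order of levels?

A: For the saddle point of this step, going from B3LYP-D3(BJ)/def2-SVP to M06-2X/def2-TZVP//B3LYP-D3(BJ)/def2-SVP, in electronic energy in the gas phase, lowers the barrier, counted from the minimum at the reactant end of the path, by 1.5 kcal/mol.

B: And the remaining level?

A: Here, going from B3LYP-D3(BJ)/def2-SVP to ωB97M-V/def2-TZVP//B3LYP-D3(BJ)/def2-SVP, in electronic energy in the gas phase, lowers the barrier, counted from the minimum at the reactant end of the path, by 1.6 kcal/mol.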